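Start with what you can read off the drawing. Here is the phenyl member: `c1ccc([N+:1](=[CH2:6])[O-:7])cc1.FC(F)(F)[CH:9]=[CH2:4]>>FC(F)(F)[C@@H:9]1[O:7][N:1](c2ccccc2)[CH2:6][CH2:4]1`. In the partner `[CH2:4]=[CH:9]C(F)(F)F`, C9 carries the trifluoromethyl group and C4 is the methylene end. In the dipole, C6 is a methylene end as well, O7 carries the negative charge, and N1 stands between them with the positive charge and a phenyl group. Two bonds form, C6-C4 and O7-C9, and a ring of five atoms closes. C4-C9 drops to a single bond, and so does C6-N1.

What has been changed? Take the second dipole, `COC(=O)C[N+:1](=[CH2:6])[O-:7]`. Its N1 carries a (methoxycarbonyl)methyl group in place of the phenyl group, and the partner stays the same. Where does that change sit? N1 forms no new bond, but it stands next to C6 and O7, the two dipole atoms that do.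

What might one expect from the structures alone? The forecaster reasoned that the phenyl ring would be conjugated with the dipole in the reactant. It expected that conjugation to be largely lost at the transition state as N1 pyramidalized. The forecaster thought part of that stabilization would have to be given back. The forecaster reasoned that the saturated carbon of the (methoxycarbonyl)methyl group would offer no conjugation and so no such penalty. The forecaster concluded that the (methoxycarbonyl)methyl member would have the lower barrier; it guessed a figure for the gap as well.

Energies are given in electronic energy at ωB97M-V/def2-TZVP//B3LYP-D3(BJ)/def2-SVP in the gas phase and a barrier is counted from the separated molecules, unless something else is named. The blind forecast that the (methoxycarbonyl)methyl member would have the lower barrier does not hold: the barrier in electronic energy above the separated molecules at ωB97M-V/def2-TZVP//B3LYP-D3(BJ)/def2-SVP in the gas phase for the (methoxycarbonyl)methyl member, 8.5 kcal/mol, is higher than that for the phenyl member, 6.4 kcal/mol. On the size of the gap, the blind forecast of 2.0 kcal/mol for the gap by which the (methoxycarbonyl)methyl member would lie below the other, both barriers taken in electronic energy above the separated molecules at ωB97M-V/def2-TZVP//B3LYP-D3(BJ)/def2-SVP in the gas phase, came out 4.1 kcal/mol too large.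

Where do the two members stand? In the calculation, the barrier in electronic energy above the separated molecules at ωB97M-V/def2-TZVP//B3LYP-D3(BJ)/def2-SVP in the gas phase of the (methoxycarbonyl)methyl member lies 2.1 kcal/mol above that of the phenyl member.

Now look at the transition states, each of them exo. By bond order is meant the Wiberg bond order in the IAO basis, by charge the IAO charge, at B3LYP-D3(BJ)/def2-SVP. The group on N1 stands next to C6 and O7. The bonds to ask about are C6-C4 and O7-C9, along with the charges on their atoms. What do you find there? The two members are about the same in the share of its change in bond order that C6-C4 has made, the share of its change in bond order that O7-C9 has made, the charge on C6, the charge on O7, the charge on C4 and the charge on C9, all at the transition state.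

How far along the path do these saddle points lie? The transition state is early in both members.

And where does the step end? The reaction energy in electronic energy between the separate, relaxed molecules of the two sides at ωB97M-V/def2-TZVP//B3LYP-D3(BJ)/def2-SVP in the gas phase for the phenyl member, -40.8 kcal/mol, is lower than that for the (methoxycarbonyl)methyl member, -39.4 kcal/mol.

Last, you turn to the geometry's own level, where the barrier in electronic energy above the separated molecules at B3LYP-D3(BJ)/def2-SVP in the gas phase for the (methoxycarbonyl)methyl member, 2.6 kcal/mol, is higher than that for the phenyl member, 0.4 kcal/mol.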